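Take the bonds that have to be made and broken, and read them off the labelled atoms of this reaction: `[CH:4]#[N+:5][S-:6].CO[C:7]1=[CH:1]CCCC1=O>>CO[C@:7]12C(=O)CCC[C@H:1]1[S:6][N:5]=[CH:4]2`. As drawn, from left to right, this step is a 1,3-dipolar cycloaddition of a nitrile sulfide to an alkene.

Two bonds have to be made: C4-C7 and S6-C1. Which bonds have to be broken outright? None, as drawn: every pair of atoms bonded on the left is still bonded on the right. What you have instead are two bonds that change their order. C4-N5 is a triple bond on the left and a double bond on the right. C7-C1 is a double bond on the left, and it drops to a single bond.

What are the two molecules? The first is a chain of three atoms, C4, N5 and S6. C4 carries one hydrogen and is triply bonded to N5. N5 bears a formal positive charge, and S6, at the other end of the chain, bears a formal negative charge. The second molecule is a cyclohexenone, a six-membered ring of carbon atoms with a ketone group, and its ring double bond is C7-C1.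

What sits at those two alkene carbons? C7 carries a methoxy group, joined through its oxygen, and it is bonded to the carbonyl carbon of the ring, which leaves it with no hydrogen. C1 carries one hydrogen and a ring methylene carbon, and three methylene carbons in a row link it to the carbonyl carbon.

Which atoms pair up? The carbon end of the chain, C4, bonds to the methoxy-bearing C7, and the sulfur end, S6, bonds to C1, the carbon with the hydrogen.

The product holds a new five-membered ring of C4, N5, S6, C1 and C7, which shares the C7-C1 bond with the six-membered ring. C7 now bears four carbon or oxygen neighbours and no hydrogen, C1 bears sulfur and keeps its hydrogen, and no formal charge is left on N5 or S6.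

In this class two molecules meet at the saddle point; level, geometries and harmonic frequencies: B3LYP-D3(BJ)/def2-SVP; ideal gases, 298.15 K, 1 atm each; barriers count from the separated molecules. The Gibbs free energy of activation is the electronic barrier plus the changes in zero-point energy and thermal enthalpy, plus the entropy term, which is minus the temperature times the change in entropy. This reaction's barrier: 5.0 kcal/mol in electronic energy, 16.7 kcal/mol in free energy; the correction is +11.7 kcal/mol. The entropy term alone comes to +11.5 kcal/mol: at the saddle point two molecules move as one unit, and free motion has turned into vibration. 491 reactions of the class are counted: their median correction is +13.3 kcal/mol, and four of five run from +12.2 kcal/mol to +14.8 kcal/mol; here it lies under that range. A margin of 1.5 kcal/mol around the electronic barrier plus 13.3 kcal/mol took in at least four in five of these reactions: keep it for a further reaction. Here: 5.0 kcal/mol plus 13.3 kcal/mol makes 18.3 kcal/mol, against 16.7 kcal/mol computed: 1.6 kcal/mol apart, outside the margin.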